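Notes to self on a pair of epoxidations, starting from the drawings. The oxidant is the same peracid in both, `C[C:6](=[O:2])[O:10][OH:3]`. The alkene is `C[C:4](C)=[CH2:9]` in the methyl member and `C[C:4](Cl)=[CH2:9]` in the chloro member. C9 is a plain methylene end in both. C4 carries one methyl group throughout, plus the group that varies. The changed group sits directly on an atom that receives a new bond. As drawn, C9-O3 and C4-O3 form, H3-O2 forms, and O3-H3 and O3-O10 break. The products are the three-membered cyclic ether and acetic acid, `CC(=O)O`.

From the structures alone, the forecaster reasoned that the alkene gives electron density to the oxygen being delivered. It reasoned that a methyl group on C4 would feed the double bond and support positive charge building there. Chlorine was expected to pull density away by induction, and its lone-pair donation was thought to be weak. The forecaster expected the methyl member to have the lower barrier by a clear margin.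

A word on conventions: barriers are counted from the separated molecules; unless something else is named they are given in electronic energy, in the gas phase, at ωB97M-V/def2-TZVP//B3LYP-D3(BJ)/def2-SVP. On direction, the blind forecast that the methyl member would have the lower barrier holds: the barrier in electronic energy above the separated molecules at ωB97M-V/def2-TZVP//B3LYP-D3(BJ)/def2-SVP in the gas phase for the chloro member, 26.9 kcal/mol, is higher than that for the methyl member, 21.7 kcal/mol. Stated as a difference, the barrier in electronic energy above the separated molecules at ωB97M-V/def2-TZVP//B3LYP-D3(BJ)/def2-SVP in the gas phase of the chloro member lies 5.2 kcal/mol above that of the methyl member. As to its size, the blind forecast of 4.0 kcal/mol for the gap by which the methyl member would lie below the other, both barriers taken in electronic energy above the separated molecules at ωB97M-V/def2-TZVP//B3LYP-D3(BJ)/def2-SVP in the gas phase, came out 1.2 kcal/mol too small, which counts as a hit.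

Now the saddle points, beginning at the substituted carbon. For the bond to C4, C4-O3 at the transition state of the chloro member, 2.25 Å, is longer than that bond at the transition state of the methyl member, 2.13 Å. At the methylene end, C9-O3 at the transition state of the chloro member, 1.89 Å, is shorter than that bond at the transition state of the methyl member, 2.04 Å. Before any talk of progress: the bond orders are of Wiberg's kind, in the IAO basis and the charges are IAO charges, at B3LYP-D3(BJ)/def2-SVP. Within the chloro member, at the transition state of the chloro member, C9-O3 is further along than C4-O3, and O3-O10 is further along than C4-O3 at the transition state of the chloro member. Within the methyl member, C9-O3 is further along than O3-H3 at the transition state of the methyl member, and at the transition state of the methyl member, O3-O10 is further along than H3-O2. For the charge at the varied position, the charge on C4 at the transition state of the chloro member, 0.09 e, is more negative than that at the transition state of the methyl member, 0.15 e. On the peracid side, the two members are about the same in the H3-O2 distance, the O3-H3 distance, the O3-O10 distance, the charge on O3, the charge on H3, the charge on O10 and the charge on O2, all at the transition state. Overall, the transition state is early in both members. For where the step ends, the reaction energy in electronic energy between the separate, relaxed molecules of the two sides at ωB97M-V/def2-TZVP//B3LYP-D3(BJ)/def2-SVP in the gas phase for the methyl member, -51.0 kcal/mol, and that for the chloro member, -50.0 kcal/mol, are about the same. At the level of the geometries, the barrier in electronic energy above the separated molecules at B3LYP-D3(BJ)/def2-SVP in the gas phase for the chloro member, 14.4 kcal/mol, is higher than that for the methyl member, 10.9 kcal/mol.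

Which distance at the transition state goes with the barrier in this pair?

In this pair the lower barrier in electronic energy above the separated molecules at ωB97M-V/def2-TZVP//B3LYP-D3(BJ)/def2-SVP in the gas phase goes with the shorter C4-O3 distance at the transition state.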